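Step to keep in mind: `c12c(C[C@@]3([C@@H](CC2)C(CCC3)(C)C)O)c(OC[CH:7]=[CH2:5])[c:4]c([C@H](CO)C)c1>>[C@@H]12[C@@](Cc3c4OC[C@H:7]([CH2:5])[c:4]4c([C@@H](C)CO)cc3CC2)(CCCC1(C)C)O`. C4 is the radical carbon of the aromatic ring. One neighbour of C4 carries the allyloxy oxygen, and the other carries the branched hydroxyalkyl group. The allyl group hangs off that oxygen through its methylene, with C7 as the internal alkene carbon and C5 as the terminal one. In kind, the step is an attack of an aryl radical on an allyl group that makes a five-membered ring. C7-C4 forms, and C5-C7 becomes a single bond.

The forecaster reasoned that an in-plane radical orbital with considerable s character would make C4 very reactive. It reasoned that trading the alkene pi bond for a strong sigma bond would make the step strongly exothermic and the transition state early. The tether should cost something, since the allyl group would have to twist to bring C7 within reach of that orbital. The forecaster expected the methylene of the fused ring to push the allyloxy group towards C4. The hydroxyalkyl group should add only a marginal cost. The forecaster assumed that the price of the twist would count in the barrier. The forecaster expected C7-C4 to stay long, as in early radical additions to alkenes. It judged that the demands of the five-membered ring would shorten it slightly against an open approach.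

Now the transition state. The calculation places C7-C4 at 2.31 Å in the transition state. On that distance, the forecast of 2.30 Å for C7-C4 lay 0.01 Å too short. The alkene bond shows C5-C7 measuring 1.32 Å at the path's reactant end, C5-C7 at 1.35 Å at the transition state and C5-C7 at 1.48 Å in the path's last minimum.

Next, how high. For the energies, numbers mean gas-phase electronic energy, counted from the starting minimum. The coordinates and energies are those of a neural network potential named OrbMol v2. The computation yields a 2.8 kcal/mol barrier. The blind forecast of 5.0 kcal/mol for the barrier came out 2.2 kcal/mol too high. The step comes with a -31.5 kcal/mol reaction energy, from the first minimum to the last. One initial conformer lies behind the barrier. The potential imitates ωB97M-V in def2-TZVPD.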